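Each partner in `O=[C:3]=[CH:4]Cl.COC(C)=[C:8]=[O:7]>>CO/C(C)=[C:8]1\[C@H:4](Cl)[C:3](=O)[O:7]1` is a ketene, and the groups at the reacting atoms differ. C4 carries a chlorine and a hydrogen and is bonded to C3, the central carbon of its ketene. C8 is the central carbon of the other ketene, and the carbon next to it carries a methoxy group and a methyl group. O7 is the oxygen on C8. The step drawn here, read from left to right, is a [2+2] cycloaddition of two ketenes to a 4-alkylidene beta-lactone (the diketene type). As drawn, C4-C8 and C3-O7 form, while C4-C3 and C8-O7 each drop to a single bond. The product holds a four-membered ring with an exocyclic double bond.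

The forecaster reasoned that the path would be asynchronous, with C4 adding to C8 and the charge on O7 then swinging onto C3. The forecaster reasoned that the methoxy group should stabilise positive character near C8 and that the chlorine should stabilise carbanionic character on C4. It judged that both effects should favour this polar route and give a barrier below that of the parent ketene dimerization. On the whole step the forecaster reasoned that two sigma bonds plus one carbon-carbon double bond and one carbonyl would replace two pairs of cumulated pi bonds. It judged that the four-membered lactone and its exocyclic alkylidene would cost energy, and that the balance should still be clearly downhill.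

What follows is electronic energy at ωB97M-V/def2-TZVP on geometries from B3LYP-D3(BJ)/def2-SVP in the gas phase wherever nothing else is named, with each barrier counted from the separated molecules. The calculation finds a barrier of 13.5 kcal/mol in electronic energy above the separated molecules at ωB97M-V/def2-TZVP//B3LYP-D3(BJ)/def2-SVP in the gas phase. On the climb itself, the blind forecast of 23.0 kcal/mol for the barrier in electronic energy above the separated molecules at ωB97M-V/def2-TZVP//B3LYP-D3(BJ)/def2-SVP in the gas phase came out 9.5 kcal/mol too high.

The number depends on the method applied to one fixed set of structures. On the geometries optimised at B3LYP-D3(BJ)/def2-SVP, the saddle point's and those of the minima on both sides, the barrier in electronic energy above the separated molecules in the gas phase comes to 11.1 kcal/mol at B3LYP-D3(BJ)/def2-SVP, 9.3 kcal/mol at PBE0-D3(BJ)/def2-SVP, 14.3 kcal/mol at ωB97X-D/def2-SVP and 13.5 kcal/mol at ωB97M-V/def2-TZVP. Two of these values can also be read as shifts from the method that supplied the geometries. Going from B3LYP-D3(BJ)/def2-SVP to PBE0-D3(BJ)/def2-SVP//B3LYP-D3(BJ)/def2-SVP, in electronic energy in the gas phase, lowers the barrier, counted from the separated molecules, by 1.8 kcal/mol. In the other direction, going from B3LYP-D3(BJ)/def2-SVP to ωB97X-D/def2-SVP//B3LYP-D3(BJ)/def2-SVP, in electronic energy in the gas phase, raises the barrier, counted from the separated molecules, by 3.2 kcal/mol.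

The step ends at `CO/C(C)=C1/OC(=O)[C@H]1Cl`, with a -40.0 kcal/mol reaction energy in electronic energy between the minima at the two ends of the path at ωB97M-V/def2-TZVP//B3LYP-D3(BJ)/def2-SVP in the gas phase. Beside it stands a -38.0 kcal/mol reaction energy in electronic energy between the minima at the two ends of the path at B3LYP-D3(BJ)/def2-SVP in the gas phase. Next comes a -43.4 kcal/mol reaction energy in electronic energy between the separate, relaxed molecules of the two sides at ωB97M-V/def2-TZVP//B3LYP-D3(BJ)/def2-SVP in the gas phase. As for the overall balance, the blind forecast of -21.0 kcal/mol for the reaction energy in electronic energy between the separate, relaxed molecules of the two sides at ωB97M-V/def2-TZVP//B3LYP-D3(BJ)/def2-SVP in the gas phase came out 22.4 kcal/mol too high.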